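`CC[N:4]=[N+:7]=[N-:1].CC/[CH:3]=[CH:2]/C=O`

Ring to watch: five atoms, N4, N7 and N1 from the azide plus C3 and C2 from the alkene, in `CC[N:4]=[N+:7]=[N-:1].CC/[CH:3]=[CH:2]/C=O>>CC[N:4]1[N:7]=[N:1][C@@H:2](C=O)[C@@H:3]1CC`. The left partner is ethyl azide, an unbranched chain of three nitrogens with the ethyl group on N4; as drawn, the middle atom N7 carries the formal positive charge and the end atom N1 the formal negative one. The right partner is an aldehyde with a carbon-carbon double bond next to its carbonyl group: C2 bears the aldehyde group, C3 bears an ethyl group, and these two groups stand trans across C3-C2. Both ends of the azide chain bond to the alkene in the same step: N4-C3 forms at one end and N1-C2 forms at the other, while C3-C2 drops to a single bond and N4-N7 drops to a single bond. Note for later: in the transition state the carbonyl group on C2 is s-cis, its oxygen on the same side of its bond to C2 as the double bond C3-C2. The product is one neutral molecule with a new five-membered ring, and C2 and C3 are now stereocentres, each bearing a ring nitrogen.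

A card (a summary in numbers, counted over reactions of one class) of this reaction's class rests on 48 reactions that we have computed ourselves; each is, as drawn, a 1,3-dipolar cycloaddition of an azide to an alkene; without exception they pair an azide with an (E)-1,2-disubstituted alkene. Electronic energies throughout, at ωB97M-V/def2-TZVP//B3LYP-D3(BJ)/def2-SVP in the gas phase; barriers are measured from the separated molecules. Eight of ten barriers of the card lie between 12.6 kcal/mol and 20.8 kcal/mol; the median is 16.8 kcal/mol. With each member left out in turn, the median of the others misses its barrier by 2.6 kcal/mol on the mean and comes within two kcal/mol for 46% of them. The estimate for this reaction is 16.8 kcal/mol: the median of the members beside it. Computed for this reaction itself, the barrier is 14.9 kcal/mol. Of the card's barriers eight in ten fill a range, and this one lies inside it. The estimate came out 1.9 kcal/mol too high, a miss smaller than the card's mean error of 2.6 kcal/mol. At the saddle point, the card has N4-C3 between 2.03 Å and 2.16 Å in eight of ten reactions and estimates 2.09 Å; calculated: 1.99 Å; the card has N1-C2 between 2.05 Å and 2.26 Å in eight of ten reactions and estimates 2.14 Å; calculated: 2.32 Å. Which of the two forming bonds is the longer, the estimate has right: N1-C2.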